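`C/[CH:4]=[CH:9]/Br.O=[N+]([O-])c1cccc([C:10](=[O:7])[O:8][OH:3])c1`

Question: in the step below, which bonds are new on the product side, which are gone, and between which named atoms?

Answer: the double bond C4-C9 carries a methyl group on C4 and a bromine atom on C9, on opposite sides as drawn, while the peroxy oxygen O3 carries H3 at one end of its chain and is tied through O8 to the carbonyl carbon C10: `C/[CH:4]=[CH:9]/Br.O=[N+]([O-])c1cccc([C:10](=[O:7])[O:8][OH:3])c1>>C[C@@H:4]1[C@@H:9](Br)[O:3]1.O=[N+]([O-])c1cccc([C:10]([OH:7])=[O:8])c1`. The step drawn here, read from left to right, is an epoxidation of an alkene by a peracid (the Prilezhaev reaction).

The left side holds two molecules. The alkene `C/[CH:4]=[CH:9]/Br` is a bromoalkene of three carbons. The peracid `O=[N+]([O-])c1cccc([C:10](=[O:7])[O:8][OH:3])c1` has a benzene ring with a nitro group meta to the peracid group. The right side also holds two molecules: the epoxide `C[C@@H:4]1[C@@H:9](Br)[O:3]1`, a three-membered ring of two carbons and one oxygen, and the nitrobenzoic acid `O=[N+]([O-])c1cccc([C:10]([OH:7])=[O:8])c1`.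

Three bonds are new. C4-O3 and C9-O3 close the ring, and H3-O7 forms in the acid group. Two bonds are gone: O3-O8 and O3-H3 break. The epoxide oxygen O3 is the peroxy oxygen that held H3 on the left side. C4-C9 drops to a single bond, and C4 and C9 are both drawn as stereocentres on the right. In the acid group, C10-O7 drops to a single bond and O8-C10 rises to a double bond. O7, the carbonyl oxygen of the peracid, carries H3 in the product, and O8, the inner oxygen of the peroxy chain, is the carbonyl oxygen of the acid.

The geometries, the harmonic frequencies and the energies all come from one level, B3LYP-D3(BJ)/def2-SVP in the gas phase; in this class two molecules become two others; both reaction energies are taken between the separate, relaxed molecules of the two sides, the reactant side's energy being taken off the product side's. For this step the calculation gives a reaction energy of -51.3 kcal/mol in electronic energy and of -49.8 kcal/mol with zero-point energy: its correction is +1.5 kcal/mol. The correction is a change in zero-point energy, the energy that every vibration keeps even at absolute zero: the product side's less the reactant side's. For the 2,071 computed steps of whatever class in which two molecules become two others, the largest with 23 non-hydrogen atoms, +1.2 kcal/mol is the median correction, and from -0.2 kcal/mol to +1.8 kcal/mol lie four in five; where no class is known, add 1.2 kcal/mol to the electronic reaction energy and keep a margin of 1.4 kcal/mol. A step run backwards has the opposite correction, though, so that estimate holds only for steps like those counted. In this one class 503 steps are counted: median correction +1.4 kcal/mol, four fifths of them between +1.0 kcal/mol and +1.7 kcal/mol; the step told here stands inside that range. Knowing the class sharpens the estimate: add 1.4 kcal/mol to the electronic reaction energy of a further step to reach the one with zero-point energy, margin 0.4 kcal/mol, as far as that range reaches from the median; neither margin says how accurate a reaction energy is at this level: each measures the spread of the correction. On this step, by the count of molecules alone, -51.3 kcal/mol plus 1.2 kcal/mol gives -50.1 kcal/mol, 0.3 kcal/mol from the computed -49.8 kcal/mol: inside the count's margin of 1.4 kcal/mol. Worked with the class's median, -51.3 kcal/mol plus 1.4 kcal/mol comes to -49.9 kcal/mol, 0.1 kcal/mol from the computed -49.8 kcal/mol, inside the class's margin of 0.4 kcal/mol; here the class's rule comes nearer.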